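I start with the drawing. The step as drawn is `CC(=O)[C:3]#[N+:4][O-:5].Clc1cccc([C:8]#[N:6])c1>>CC(=O)[c:3]1[n:4][o:5][c:8](-c2cccc(Cl)c2)[n:6]1`.

C3 carries the acetyl group and is triple-bonded to N4. N4 bears a formal plus charge and is joined to O5, which bears a formal minus charge. C8 carries the chlorinated benzene ring and is triple-bonded to N6. I note those two substituents and move on. Two bonds must form: C3-N6 and O5-C8. The product ring then holds C3, N4, O5, C8 and N6, five atoms in all.

As drawn, from left to right, this step is a 1,3-dipolar cycloaddition of a nitrile oxide to a cyano group.

At the saddle point the reacting atoms form a ring of five atoms. Now I pin down where the structures come from. The saddle point and the minima on both sides were optimised at B3LYP-D3(BJ)/def2-SVP. Every other level here is a single point on those geometries.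

Three other levels stand beside it. What does each one do to the barrier? How high is the barrier at each? And what is the reaction energy at each? Here the level is B3LYP-D3(BJ)/def2-SVP in the gas phase, energies are told in electronic energy and a barrier is measured from the separated molecules, save where something else is named.

I take the shifts one at a time, and B3LYP/6-31G(d) comes first. Set against B3LYP-D3(BJ)/def2-SVP, B3LYP/6-31G(d)//B3LYP-D3(BJ)/def2-SVP raises the barrier, counted from the separated molecules, by 4.2 kcal/mol; both barriers are in electronic energy in the gas phase. Now I keep that basis set and change the functional. Set against B3LYP-D3(BJ)/def2-SVP, M06-2X/6-31G(d)//B3LYP-D3(BJ)/def2-SVP raises the barrier, counted from the separated molecules, by 3.5 kcal/mol; both barriers are in electronic energy in the gas phase. My last level has another functional and another basis set. Set against B3LYP-D3(BJ)/def2-SVP, PBE0-D3(BJ)/def2-TZVP//B3LYP-D3(BJ)/def2-SVP raises the barrier, counted from the separated molecules, by 3.0 kcal/mol; both barriers are in electronic energy in the gas phase.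

That settles the shifts, and I turn to the barriers themselves, in the same order of levels. Keeping the structures of the saddle point and of the minima on both sides as B3LYP-D3(BJ)/def2-SVP gave them, the barrier in electronic energy above the separated molecules in the gas phase is 8.1 kcal/mol at B3LYP-D3(BJ)/def2-SVP, 12.3 kcal/mol at B3LYP/6-31G(d), 11.6 kcal/mol at M06-2X/6-31G(d) and 11.1 kcal/mol at PBE0-D3(BJ)/def2-TZVP.

One question is left, the energy between the two sides. I keep the same order and begin with the level of the geometry. The step has a -56.3 kcal/mol reaction energy in electronic energy between the separate, relaxed molecules of the two sides at B3LYP-D3(BJ)/def2-SVP in the gas phase. For the next entry I write down a -53.6 kcal/mol reaction energy in electronic energy between the separate, relaxed molecules of the two sides at B3LYP/6-31G(d)//B3LYP-D3(BJ)/def2-SVP in the gas phase. Then comes a -65.0 kcal/mol reaction energy in electronic energy between the separate, relaxed molecules of the two sides at M06-2X/6-31G(d)//B3LYP-D3(BJ)/def2-SVP in the gas phase. I close with a -60.5 kcal/mol reaction energy in electronic energy between the separate, relaxed molecules of the two sides at PBE0-D3(BJ)/def2-TZVP//B3LYP-D3(BJ)/def2-SVP in the gas phase.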